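Let us put on the board what the forecaster could see: the structures, the bonds that change, the level and the medium. What it could not see is any number from the calculation. We start from the same place, with the reaction as drawn: `C1C[CH2:5][O:3]/[C:6]1=[N:9]\[H]>>[H][H].C(C[CH:5]=[O:3])[C:6]#[N:9]`.

Read the left side with us. The ring has five atoms: C5, O3, C6 and two unlabelled carbons. C5 carries H5 and is joined to O3, O3 is joined to C6, and C6 is double-bonded to N9, which carries H9. On the right we find dihydrogen and an open chain, with a carbonyl group at C5 and a cyano group at C6. H9-H5 forms, while C5-H5, C6-O3 and N9-H9 break. C5-O3 rises to a double bond, and N9-C6 rises to a triple bond. At the transition state the reacting atoms form a ring of six atoms: H5, C5, O3, C6, N9 and H9.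

From these drawings alone, what should the climb look like? The forecaster reasoned that the two hydrogens would have to migrate to a common point, with little of the new bond formed at the start. It argued that the ring carbon-oxygen bond would have to stretch before the forming carbonyl and cyano groups repaid the cost. It thought that the pull of these products should ease the barrier somewhat, and it still expected a costly step. The forecaster expected C6-O3 to stretch past its normal length, since the ring would have to open to let the forming cyano group go linear. It reasoned that N9-H9 would lengthen as H9 moved toward H5. The forecaster pictured C5-H5, N9-H9 and the new bond between the hydrogens all at a comparable stage, with the heavy-atom bond further on. It concluded that the transition state would lie central overall.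

Now we turn to the calculation. Barriers are counted from the minimum at the reactant end of the path; unless something else is named they are given in electronic energy, in the gas phase, at B3LYP-D3(BJ)/def2-SVP.

The saddle point on this path has a single imaginary frequency of 834i cm-1, and the path runs in one stage. Of the stretching of the four forming and breaking bonds in the imaginary mode, H9-H5 makes up 75%, while of the stretching of the four forming and breaking bonds in the imaginary mode, C6-O3 makes up 1%.

Between the two ends, the calculation places a reaction energy of 32.3 kcal/mol in electronic energy between the minima at the two ends of the path at B3LYP-D3(BJ)/def2-SVP in the gas phase. And how high is the climb on the way? The path carries a 93.8 kcal/mol barrier in electronic energy above the minimum at the reactant end of the path at B3LYP-D3(BJ)/def2-SVP in the gas phase. The blind forecast of 62.0 kcal/mol for the barrier in electronic energy above the minimum at the reactant end of the path at B3LYP-D3(BJ)/def2-SVP in the gas phase came out 31.8 kcal/mol too low.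

What does the ring bond do? The optimised geometries put C6-O3 at 1.37 Å at the reactant end of the path and C6-O3 at 2.44 Å at the transition state. The forecast of 1.95 Å for C6-O3 came out 0.49 Å too short.

Now we look at the nitrogen end of the transfer. The computed structures have N9-H9 at 1.03 Å at the reactant end of the path and N9-H9 at 1.13 Å at the transition state. The forecast of 1.35 Å for N9-H9 came out 0.22 Å too long.

The remaining two bonds belong to the hydrogens. The carbon end shows C5-H5 at 1.10 Å at the reactant end of the path and C5-H5 at 1.26 Å at the transition state. Between the hydrogens themselves we find H9-H5 at 1.30 Å and H9-H5 at 0.76 Å at the product end of the path.

To follow the electrons we switch measures, and by bond order is meant the Wiberg bond order in the IAO basis, by charge the IAO charge. On the migrating hydrogen we see H5 with a charge of 0.14 e at the reactant end of the path and H5 with a charge of -0.04 e at the transition state. The ring oxygen has O3 with a charge of -0.36 e at the reactant end of the path and O3 with a charge of -0.59 e at the transition state. The nitrogen has N9 with a charge of -0.49 e at the reactant end of the path and N9 with a charge of -0.25 e at the transition state.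

Then we write up the bonds at the saddle point. The carbon and nitrogen ends of the transfer show C5-H5 with a bond order of 0.68 and N9-H9 with a bond order of 0.66. The ring bond shows C6-O3 with a bond order of 0.21, and the new bond shows H9-H5 with a bond order of 0.15. The remaining pair shows C5-O3 with a bond order of 1.34 and N9-C6 with a bond order of 2.44.

How far has each bond come? C6-O3 has made 79% of its change in bond order, while C5-H5 has made 29% of its change in bond order. N9-H9 has made 28% of its change in bond order, and H9-H5 has made 15% of its change in bond order. On average the four forming and breaking bonds stand at 38% of their change in bond order. The blind forecast that the transition state would be central does not hold: the transition state is early.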